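`O=[N+]([O-])c1ccc(-c2cc[c:6](-[c:8]3[n:7][o:5][c:2](=O)[o:1]3)cn2)cc1`

C6 is a carbon of a pyridine ring and carries C8 of the dioxazolone, while the ring carbon para to C6, itself next to the pyridine nitrogen, bears a para-nitrophenyl group. The step as drawn is `O=[N+]([O-])c1ccc(-c2cc[c:6](-[c:8]3[n:7][o:5][c:2](=O)[o:1]3)cn2)cc1>>O=[C:2]=[O:5].O=[N+]([O-])c1ccc(-c2cc[c:6]([N:7]=[C:8]=[O:1])cn2)cc1`. The step drawn here, read from left to right, is a loss of carbon dioxide from a dioxazolone to an isocyanate (the Lossen type). The left side is this one molecule. Its heterocycle has five ring atoms, in the sequence C8, N7, O5, C2, O1, and O1 is bonded back to C8. C8 holds a double bond to N7 and single bonds to O1 and C6, with no hydrogen on it. N7 has C8 and O5 as its two neighbours. C2 is a carbonyl carbon: it carries an oxygen outside the ring by a double bond and is singly bonded to O5 and O1. The two neighbours of C6 in the pyridine each bear a hydrogen, and one of them is bonded to the pyridine nitrogen. The right side is two molecules. One is carbon dioxide, built from C2, O5 and the carbonyl oxygen of C2. The other is the isocyanate, in which the chain N7, C8, O1 stands on C6. C6-N7 is the new bond, and it joins the pyridine carbon directly to nitrogen. C6-C8, N7-O5 and C2-O1 are gone from the product side. O5-C2 rises to a double bond in the carbon dioxide, and C8-O1 rises to a double bond in the isocyanate. All energies are electronic energies in the gas phase; the geometries come from B3LYP-D3(BJ)/def2-SVP and stay the same at both levels; reaction energies are differences between the separate, relaxed molecules of the two sides. At B3LYP/def2-SVP this step's reaction energy is -45.9 kcal/mol; at B3LYP-D3(BJ)/def2-SVP it is -42.4 kcal/mol: a shift of +3.5 kcal/mol. In this class, with 256 steps counted, the same change of level shifts the reaction energy by +3.5 kcal/mol in the median, by +3.2 kcal/mol to +4.2 kcal/mol in eight of ten; among those counted, this step lies inside that span. On a further step of the class, add 3.5 kcal/mol to its reaction energy at B3LYP/def2-SVP to estimate the one at B3LYP-D3(BJ)/def2-SVP, usually to within 0.7 kcal/mol (how far the span above reaches from its median); it is the shift's spread that the margin measures: how near either level comes to the true value is another matter. On this step -45.9 kcal/mol plus 3.5 kcal/mol gives -42.4 kcal/mol, which is the value computed at B3LYP-D3(BJ)/def2-SVP to the tenth.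

How often such an estimate holds was counted on some computed cases of the class; for further cases it may hold less often.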